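`C[C:2](C)=[CH:1][CH2:9][O:3][S@:6](=O)c1cccc(F)c1`

Student: Which bonds change in this step, and what does it cost?

Tutor: Begin with the ring of five atoms in which the bonds change: C2, C1, C9, O3 and S6. The reaction as drawn is `C[C:2](C)=[CH:1][CH2:9][O:3][S@:6](=O)c1cccc(F)c1>>C[C:2](C)([CH:1]=[CH2:9])[S:6](=O)(c1cccc(F)c1)=[O:3]`. As drawn, from left to right, this step is a [2,3] rearrangement of an allyl sulfinate to an allyl sulfone.

Read the left side slowly. C9 is a methylene carbon bonded to C1 and O3. O3 is bonded to S6, and S6 also carries a second oxygen and a fluorinated benzene ring. C1 is joined by a double bond to C2, and C2 bears both methyl groups. On the right side, S6 is bonded to C2 and to two oxygens, and C9 is a terminal methylene carbon. So C2-S6 forms and C9-O3 breaks. In the drawing, C1-C9 rises to a double bond, C2-C1 drops to a single bond and O3-S6 rises to a double bond.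

That leaves several open questions. Does the path stop at an intermediate? How far has each bond come at the top? Where is the charge on the oxygen and sulfur atoms of the ring?

The path runs in one stage. The geometry at the top has C2-S6 at 2.57 Å and C9-O3 at 2.07 Å at the transition state. For comparison, the two ends of the path supply C9-O3 measuring 1.44 Å at the reactant end of the path and C2-S6 measuring 1.88 Å at the product end of the path.

Now for bond orders. The charges are IAO charges and the bond orders are of Wiberg's kind, in the IAO basis, at B3LYP-D3(BJ)/def2-SVP. The two bonds on the sulfur and oxygen sides of the ring have C2-S6 with a bond order of 0.17 at the transition state and C9-O3 with a bond order of 0.36. Between the allyl carbons we find C1-C9 with a bond order of 1.45 and C2-C1 with a bond order of 1.43.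

Which of the two drawn changes has come further? C2-S6 stands at 25% of its change in bond order, and C9-O3 stands at 62% of its change in bond order. As for the sequence, along the path C2-S6 lags behind C9-O3. The two forming and breaking bonds have made 43% of their change in bond order on average at the transition state, and this is a central transition state.

Next, the charges. On the oxygen we find a charge of -0.57 e on O3 at the reactant end of the path and a charge of -0.76 e on O3 at the transition state. On the sulfur we find a charge of 1.24 e on S6 at the reactant end of the path and a charge of 1.41 e on S6 at the transition state.

Now to your question of cost. What follows is free energy (low modes after Grimme, 1 atm) at ωB97M-V/def2-TZVP on geometries from B3LYP-D3(BJ)/def2-SVP in the gas phase, with each barrier counted from the minimum at the reactant end of the path, wherever nothing else is named. In the calculation, the climb comes to a 30.7 kcal/mol barrier above the minimum at the reactant end of the path, in free energy (low modes after Grimme, 1 atm) at ωB97M-V/def2-TZVP//B3LYP-D3(BJ)/def2-SVP in the gas phase. And where does the step end? The calculation closes it with a reaction energy of -9.1 kcal/mol between the minima at the two ends of the path, in free energy (low modes after Grimme, 1 atm) at ωB97M-V/def2-TZVP//B3LYP-D3(BJ)/def2-SVP in the gas phase.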